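We have a bicyclic molecule on the board, `N#Cc1ccc([C:5]2=[C:7](C#N)[C@@H:6]3O[C@H:8]2[CH:2]=[CH:3]3)cc1`, and we start with what sits on it. C7 carries a cyano group and C5 carries a para-cyanophenyl group, and C5 and C7 are joined by a double bond. C6 and C8 are the two bridgeheads, each holding one hydrogen and the bridging oxygen. C6 is bonded to C7 and C8 is bonded to C5, while the other double bond, C2-C3, links the bridgeheads on the far side. The whole step on the board is `N#Cc1ccc([C:5]2=[C:7](C#N)[C@@H:6]3O[C@H:8]2[CH:2]=[CH:3]3)cc1>>N#Cc1ccc([C:5]#[C:7]C#N)cc1.o1[cH:8][cH:2][cH:3][cH:6]1`. The step drawn here, read from left to right, is a retro-Diels-Alder loss of an alkyne from a 7-oxanorbornadiene to a furan. As drawn, two bonds break: C8-C5 and C6-C7. C8, C2, C3 and C6 end up in the furan ring with the oxygen, and C5 and C7 end up as the triple bond of the alkyne.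

What should such a molecule do? The forecaster reasoned that the reverse addition of furan to this alkyne would be a pericyclic cycloaddition, and it concluded that the fragmentation should pass through one transition state with no intermediate. It judged the cyano group on C7 a stronger acceptor than the para-cyanophenyl group on C5. Negative charge on the departing fragment should then spread into that cyano group, and C6-C7 should therefore lengthen ahead of C8-C5. The forecaster thought that breaking two carbon-carbon single bonds would be costly, and it reasoned that the recovered furan ring and the weak bicyclic bonds should bring the barrier down. It reasoned that the step would be roughly thermoneutral to mildly endothermic, and that the transition state should sit around the middle of the path.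

We walk the path now from the reactant end, and we fix our terms on the way: what follows is electronic energy at B3LYP-D3(BJ)/def2-SVP in the gas phase wherever nothing else is named, with each barrier counted from the minimum at the reactant end of the path. Bond orders are Wiberg bond orders in the IAO basis. We put a finger on C8-C5 and C6-C7: at 3% of the stretch of the path in which the bonds change the electronic energy at B3LYP-D3(BJ)/def2-SVP in the gas phase is 9.8 kcal/mol above the minimum at the reactant end of the path, with C8-C5 at 1.62 Å (bond order 0.90), C6-C7 at 1.70 Å (0.85).

Where does the transition state lie? The transition state lies at 45% of the stretch of the path in which the bonds change. The blind forecast that the transition state would be central does not hold: judged by how far the bond changes have come, the transition state is late.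

How high is that point? The calculation gives a 39.6 kcal/mol barrier in electronic energy above the minimum at the reactant end of the path at ωB97M-V/def2-TZVP//B3LYP-D3(BJ)/def2-SVP in the gas phase. Beside it stands a 32.7 kcal/mol barrier in electronic energy above the minimum at the reactant end of the path at B3LYP-D3(BJ)/def2-SVP in the gas phase. The blind forecast of 30.0 kcal/mol for the barrier in electronic energy above the minimum at the reactant end of the path at B3LYP-D3(BJ)/def2-SVP in the gas phase lies 2.7 kcal/mol under the calculated value.

Now the profile as a whole. The blind forecast that the path would run in one stage holds: the path has a single stage. The sequence of the two bonds comes next. The forecast that C6-C7 would change before C8-C5 along the path has the numbers leaning in its favour: they put C6-C7 ahead, though not by enough on every measure for a firm call.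

We return to C8-C5 and C6-C7: at 51% of the stretch of the path in which the bonds change the electronic energy at B3LYP-D3(BJ)/def2-SVP in the gas phase is 32.2 kcal/mol above the minimum at the reactant end of the path, with C8-C5 at 2.14 Å (bond order 0.35), C6-C7 at 2.33 Å (0.24). The point at 51% of that stretch is not the path's end: its energy stands 24.6 kcal/mol above the minimum at the product end of the path. The step carries a reaction energy in electronic energy between the minima at the two ends of the path at B3LYP-D3(BJ)/def2-SVP in the gas phase that comes to 7.6 kcal/mol.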